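Start with the rings, and you find a pyrrolidine carrying a methyl group, a piperazine, and a pair of fluorophenyl rings. Nothing fuses them; chains and single bonds link them all. Here is the whole molecule: `C[C@@H]1C[CH2:1][N:6]([C:2]([C@@H:4](CC(N2CCN(C(c3ccc(F)cc3)c3ccc(F)cc3)CC2)=[O:5])[NH2:7])=[O:8])[CH2:3]1`

Walk along it from the left. The pyrrolidine nitrogen, N6, is acylated by the carbonyl carbon C2, which holds O8. C2 is bonded to C4, a stereocentre carrying the amino nitrogen N7, with its hydrogen H7, and a methylene arm. That arm ends in a carbonyl, with O5, whose carbon is bonded to a piperazine nitrogen. The opposite piperazine nitrogen carries a methine, and both fluorophenyl rings hang from that carbon.

What happens here is a turn about the carbon-nitrogen bond in a tertiary amide. Look at the two flanks of N6: C1 and C3 are both ring methylenes, yet C3 is bonded to the methyl-bearing carbon, and C1 is not. Swapping them therefore gives a genuinely different form. The origin of energies and coordinates is a neural network potential, OrbMol v2.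

The drawing leaves several things open, so take them in turn. Which ring carbon faces the carbonyl oxygen? In the starting form C1 stands on the side of O8, and in the final form C3 does. What path do the ring carbons take around the axis? In the starting form the dihedral angle O8-C2-N6-C1 is about 0°, at the top of the barrier 57°, in the final form about 165°. In the starting form the torsion O8-C2-N6-C3 is about -170°, at the top of the barrier -59°, in the final form about -5°. And how do they sit at the summit? At the top of the barrier C1 and C3 straddle the carbonyl plane and lean toward O8.

What happens to the bond itself? C2-N6 goes from 1.35 Å through 1.44 Å at the top of the barrier to 1.36 Å. Does N6 keep its shape? In the starting form the total of the bond angles around N6 is 359°, at the top of the barrier about 330°, in the final form 359°. What about the carbonyl? C2-O8 is 1.23 Å in the starting form, 1.20 Å at the top of the barrier and 1.23 Å in the final form. C2-C4 passes from 1.53 Å in the starting form to 1.51 Å at the top of the barrier and to 1.54 Å in the final form.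

Does the amino end stay still? A turn about C2-C4 comes with the motion. The torsion angle N6-C2-C4-N7 reads 176° at the top of the barrier, against about -170° in the starting form and about 130° in the final form. Does H7 find the distant oxygen? In the starting form the contact H7···O5 is 2.8 Å, at the top of the barrier 2.4 Å, in the final form 2.3 Å.

Now for the energies, and you need the convention first. Gas-phase electronic energy is meant, counted from the starting form, except where stated. The turn has to cross a 16.3 kcal/mol barrier in electronic energy. A single starting conformer lies behind the barrier. Counted from the start, the final form is 6.6 kcal/mol higher in electronic energy. From there you can read off a return barrier of 9.7 kcal/mol in electronic energy. Add the thermal terms and you get a barrier of 17.0 kcal/mol in free energy at 298 K, Grimme's treatment of low modes. The free energy of the step at 298 K comes to 8.3 kcal/mol.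

What stands behind these energies? The potential approximates ωB97M-V with def2-TZVPD. Is there another way over? Just one of the two paths over the top was followed.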